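`C/[N:5]=[N+:3](\C)[N-:4]C.O=[N+]([O-])[CH:8]=[CH2:7]>>C[N:5]1[N:3](C)[N:4](C)[C@@H:8]([N+](=O)[O-])[CH2:7]1`

`C/[N:5]=[N+:3](\C)[N-:4]C(=O)C(F)(F)F.O=[N+]([O-])[CH:8]=[CH2:7]>>C[N:5]1[N:3](C)[N:4](C(=O)C(F)(F)F)[C@H:8]([N+](=O)[O-])[CH2:7]1`

One class holds both reactions shown: taken from left to right as drawn, either one is a 1,3-dipolar cycloaddition of an azimine to an alkene.

One change separates the two drawings: the group on N4 is a methyl group in the methyl member and a trifluoroacetyl group, bound through its carbonyl carbon, in the trifluoroacetyl member. On the left-hand side of each reaction stand two molecules. One is the azimine, a chain of the three nitrogens N5, N3 and N4, with a methyl group on N5 and another on N3, a double bond N5-N3, a positive formal charge on N3 and a negative one on N4. The other is the alkene, with its nitro group on C8 and a methylene end at C7. On the right-hand side stands one molecule, a five-membered ring of N5, N3, N4, C8 and C7, and the formal charges of the chain are gone. The same two bonds form in both members: N5-C7 joins the methylene end to N5, and N4-C8 joins the nitro-bearing carbon to N4. N5-N3 drops to a single bond, and C7-C8 drops to a single bond. No link between two atoms is lost outright. The changed group stands directly on N4 on both sides, an atom whose bonds change: on the left it is on the charged end of the chain, on the right on a ring nitrogen bonded to C8. The fluorines of the trifluoroacetyl member stand further off, beyond the carbonyl carbon.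

The same structures, those optimised at B3LYP-D3(BJ)/def2-SVP, are used at both levels; a reaction energy is, for both members, the difference between the separate, relaxed molecules of the two sides, left-hand side subtracted from right-hand side; a difference of 1.0 kcal/mol or less is too close to call; above that, the lower reaction energy is the more negative or less positive one; only the level changes; the reaction energies stay electronic and in the gas phase. The methyl member's reaction energy at B3LYP/def2-SVP amounts to -29.1 kcal/mol, the trifluoroacetyl member's to -35.1 kcal/mol; the two differ by 6.0 kcal/mol, with the trifluoroacetyl member the lower. The methyl member has a reaction energy of -36.9 kcal/mol at B3LYP-D3(BJ)/def2-SVP, the trifluoroacetyl member one of -44.4 kcal/mol: the trifluoroacetyl member is lower in reaction energy by 7.5 kcal/mol. The trifluoroacetyl member's reaction energy less the methyl member's equals the energy of an exchange on paper, in which the trifluoroacetyl member's reaction runs forwards and the methyl member's backwards. On going from B3LYP/def2-SVP to B3LYP-D3(BJ)/def2-SVP the reaction energy of the methyl member shifts by -7.8 kcal/mol, the one of the trifluoroacetyl member by -9.3 kcal/mol; the difference reads -6.0 kcal/mol at B3LYP/def2-SVP and -7.5 kcal/mol at B3LYP-D3(BJ)/def2-SVP and so changes by 1.5 kcal/mol. From 222 reactions of this class 300 pairs were formed and counted: by size, reaction energies shift by 9.4 kcal/mol in the median and differences change by 0.5 kcal/mol; eight in ten differences change by no more than 1.1 kcal/mol; a lower member is named at B3LYP/def2-SVP in 228 pairs; at B3LYP-D3(BJ)/def2-SVP that member stays lower in 213, gives way in none, and the call is too close in 15; this pair was itself counted for the class. Looking ahead to the next pair of this class, carry the difference at B3LYP/def2-SVP over unchanged; eight times out of ten the difference at B3LYP-D3(BJ)/def2-SVP lies within 1.1 kcal/mol of that; the ranking is kept in 213 of 228 ranked pairs; one reaction energy alone shifts by 9.4 kcal/mol in the median, at least double the 0.5 kcal/mol of a difference; the accuracy of either level is not what these counts test. Held against that rule, this pair's difference changes by 1.5 kcal/mol, outside the rule's 1.1 kcal/mol; and the trifluoroacetyl member keeps the lower reaction energy from B3LYP/def2-SVP to B3LYP-D3(BJ)/def2-SVP.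

How often such an estimate holds was counted on some computed cases of the class; for further cases it may hold less often.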